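`[NH:8]=[CH2:4].C=N[N:6]([NH2:3])[CH2:2]C`

I start with the ring. Six atoms carry the whole change: C2, C4, N8, H3, N3 and N6. I trace it round. C2 is bonded to N6, N6 to N3, N3 to H3. That chain belongs to `C=N[N:6]([NH2:3])[CH2:2]C`. The other partner, `[NH:8]=[CH2:4]`, supplies C4 and N8, which are joined by a double bond as drawn. The ring has two open contacts, between C4 and C2 and between N8 and H3.

Now the products. I get `[H]/[N:3]=[N:6]/N=C` and `C[CH2:2][CH2:4][NH2:8]`. I list the changes. C4-C2 forms. N8-H3 forms. C2-N6 breaks. H3-N3 breaks. C4-N8 drops to a single bond. N6-N3 rises to a double bond. In plain words, the ethyl group leaves N6 and lands on C4, and the hydrogen leaves N3 and lands on N8. Two groups cross from one molecule to the other in the same step.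

My questions. Where on the path does the transition state lie? Does the hydrogen let go of N3 as it takes hold of N8, or is there a gap between the two events? How high is the barrier?

I need conventions. For the energies, the level is B3LYP-D3(BJ)/def2-SVP in the gas phase and the energies are given in electronic energy, unless something else is named; a barrier is counted from the complex of the two partners. For the bonds, the bond orders are of Wiberg's kind, in the IAO basis.

I walk the path from the reactant end. I stop at a point on the climb and look at all four distances in the ring, the carbon pair and the hydrogen pair alike. The calculation finds that at 24% of the stretch of the path in which the bonds change the electronic energy at B3LYP-D3(BJ)/def2-SVP in the gas phase is 49.4 kcal/mol above the complex of the two partners, with C4-C2 at 2.70 Å (bond order 0.04), N8-H3 at 1.79 Å (0.10), C2-N6 at 2.03 Å (0.67), H3-N3 at 1.03 Å (0.81).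

Next I want the saddle point itself. On its place, the transition state lies at 50% of the stretch of the path in which the bonds change. I look at the same four bonds there, with H3 between its two nitrogens and C2 between N6 and C4. In the computed path, at 50% of the stretch of the path in which the bonds change the electronic energy at B3LYP-D3(BJ)/def2-SVP in the gas phase is 69.7 kcal/mol above the complex of the two partners, with C4-C2 at 2.50 Å (bond order 0.31), N8-H3 at 1.25 Å (0.48), C2-N6 at 2.33 Å (0.33), H3-N3 at 1.32 Å (0.42).

That takes me to the hydrogen question. I ask about its two bonds as a pair. The answer is that along the path H3-N3 and N8-H3 change together.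

I go on to the product side. What I want to see is where H3 now stands relative to N8 and N3, and how close C2 has come to C4. On that side, at 76% of the stretch of the path in which the bonds change the electronic energy at B3LYP-D3(BJ)/def2-SVP in the gas phase is 53.7 kcal/mol above the complex of the two partners, with C4-C2 at 2.19 Å (bond order 0.71), N8-H3 at 1.03 Å (0.82), C2-N6 at 2.54 Å (0.06), H3-N3 at 1.85 Å (0.09).

Only the height is left. I read it at the top of the path. The calculation yields a barrier in electronic energy above the complex of the two partners at B3LYP-D3(BJ)/def2-SVP in the gas phase that comes to 69.7 kcal/mol. I set the second treatment of the same geometries right beside it, which returns a barrier in electronic energy above the complex of the two partners at ωB97M-V/def2-TZVP//B3LYP-D3(BJ)/def2-SVP in the gas phase that comes to 81.5 kcal/mol.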